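Which bonds have to be made and broken in `CC(=O)/[CH:3]=[N+:2](/C)[O-:6].FC(F)(F)[N:7]=[CH2:5]>>CC(=O)[C@@H:3]1[N:2](C)[O:6][N:7](C(F)(F)F)[CH2:5]1`? Two bonds form, C3-C5 and O6-N7. C3-N2 drops to a single bond, and C5-N7 drops to a single bond. None is lost outright. The new ring holds five atoms: C3, N2, O6, N7 and C5.

As drawn, from left to right, this step is a 1,3-dipolar cycloaddition of a nitrone to an imine.

This way round is one of two ways in which these two partners could add; calculation alone does not settle which way such partners take in an experiment.

You are looking at one saddle point, the exo transition state, s-trans at the carbonyl group. How high does it stand above the two molecules? And when someone says "the barrier", which number do they mean? Let us go through the candidates.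

Unless the sentence names something else, read every energy as electronic energy at ωB97M-V/def2-TZVP on geometries from B3LYP-D3(BJ)/def2-SVP in the gas phase and every barrier as measured from the separated molecules. For your starting point, the calculation gives a 17.2 kcal/mol barrier at ωB97M-V/def2-TZVP//B3LYP-D3(BJ)/def2-SVP in the gas phase, in electronic energy, above the separated molecules.

What happens when you take in the zero-point energy? You then have an 18.3 kcal/mol barrier at ωB97M-V/def2-TZVP//B3LYP-D3(BJ)/def2-SVP in the gas phase, in electronic energy with zero-point energy, above the separated molecules. At B3LYP-D3(BJ)/def2-SVP in the gas phase, electronic energy with zero-point energy in place of electronic energy raises the barrier, counted from the separated molecules, by 1.1 kcal/mol.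

The enthalpy of activation is the enthalpy difference between the saddle point and the separated molecules, which means electronic energy with zero-point energy, thermal energy and the pressure-volume term. Here you find a 17.7 kcal/mol barrier at ωB97M-V/def2-TZVP//B3LYP-D3(BJ)/def2-SVP in the gas phase, in enthalpy, above the separated molecules.

Now to free energy. Start with the harmonic treatment, which yields a 31.6 kcal/mol barrier at ωB97M-V/def2-TZVP//B3LYP-D3(BJ)/def2-SVP in the gas phase, in free energy (harmonic, 1 atm), above the separated molecules. What about the low modes? Their treatment brings you to a 32.2 kcal/mol barrier at ωB97M-V/def2-TZVP//B3LYP-D3(BJ)/def2-SVP in the gas phase, in free energy (low modes after Grimme, 1 atm), above the separated molecules. At B3LYP-D3(BJ)/def2-SVP in the gas phase, free energy (low modes after Grimme, 1 atm) in place of electronic energy raises the barrier, counted from the separated molecules, by 15.0 kcal/mol.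

And the standard state? The harmonic treatment now comes to a 29.7 kcal/mol barrier at ωB97M-V/def2-TZVP//B3LYP-D3(BJ)/def2-SVP in the gas phase, in free energy (harmonic, 1 M), above the separated molecules. With the low modes treated as before, you have a 30.3 kcal/mol barrier at ωB97M-V/def2-TZVP//B3LYP-D3(BJ)/def2-SVP in the gas phase, in free energy (low modes after Grimme, 1 M), above the separated molecules.

Next, keep the geometries and vary the level of theory. One set of structures, the saddle point and the minima on both sides as optimised at B3LYP-D3(BJ)/def2-SVP, gives a barrier in electronic energy above the separated molecules in the gas phase of 11.9 kcal/mol at B3LYP-D3(BJ)/def2-SVP, 19.0 kcal/mol at M06-2X/def2-TZVP, 18.9 kcal/mol at ωB97X-D/def2-TZVP and 17.2 kcal/mol at ωB97M-V/def2-TZVP. Against the level of the geometry, from B3LYP-D3(BJ)/def2-SVP to M06-2X/def2-TZVP//B3LYP-D3(BJ)/def2-SVP the barrier, counted from the separated molecules, rises by 7.1 kcal/mol; both barriers are in electronic energy in the gas phase. Counted the same way, from B3LYP-D3(BJ)/def2-SVP to ωB97X-D/def2-TZVP//B3LYP-D3(BJ)/def2-SVP the barrier, counted from the separated molecules, rises by 7.0 kcal/mol; both barriers are in electronic energy in the gas phase.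

Where does the step lead? It has a reaction energy of 11.4 kcal/mol at B3LYP-D3(BJ)/def2-SVP in the gas phase, in electronic energy, between the minima at the two ends of the path. It also has a reaction energy of 4.3 kcal/mol at ωB97M-V/def2-TZVP//B3LYP-D3(BJ)/def2-SVP in the gas phase, in electronic energy, between the minima at the two ends of the path.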